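`FC(F)[c:10]1c[cH:13][cH:2][cH:12][c:11]1[O:7][CH2:5][CH:9]=[CH2:4]`

Two bonds are the heart of the job here: C12-C4 forms and O7-C5 breaks. Around them the rest of the skeleton shifts: C11-O7 rises to a double bond, C5-C9 rises to a double bond, C9-C4 drops to a single bond and C12-C11 drops to a single bond. Take the difluoromethyl member as the example, `FC(F)[c:10]1c[cH:13][cH:2][cH:12][c:11]1[O:7][CH2:5][CH:9]=[CH2:4]>>FC(F)[C:10]1=C[CH:13]=[CH:2][C@@H:12]([CH2:4][CH:9]=[CH2:5])[C:11]1=[O:7]`. The allyl chain lets go of O7 and ends up tied through its other end, C4, to C12, a ring carbon next to C11. The product has a carbonyl at C11, and C12 now carries a hydrogen and the allyl chain. In every member, six atoms make up the ring at the transition state: O7, C5, C9, C4, C12 and C11. Outside that ring, C12-C2 drops to a single bond.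

What differs from member to member is one group on the ring. Compare `[CH2:4]=[CH:9][CH2:5][O:7][c:11]1[cH:12][cH:2][cH:13]c[c:10]1C(F)F`, `[CH2:4]=[CH:9][CH2:5][O:7][c:11]1[cH:12][cH:2][cH:13][cH:10][c:3]1[N+](=O)[O-]` and `[CH2:4]=[CH:9][CH2:5][O:7][c:11]1[cH:12][cH:2][cH:13]cc1OC(F)(F)F`. In all six reactants the group stands on the other neighbour of C11. That carbon is C10 in the difluoromethyl and hydroxymethyl members and C3 in the methoxymethyl and nitro members, and it carries no label in the trifluoromethoxy and cyclopropyl members. So the group sits outside the six-atom ring, on a neighbour of one of its atoms. By the atom that ties the group to the ring, the members fall into three sets: carbon in difluoromethyl, methoxymethyl, hydroxymethyl and cyclopropyl, nitrogen in nitro, and oxygen in trifluoromethoxy. The methoxymethyl and hydroxymethyl groups both put a methylene on the ring, with an oxygen on that methylene.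

How high is the climb for each of them, and what else changes from one member to the next? For all that comes now, the level is ωB97M-V/def2-TZVP//B3LYP-D3(BJ)/def2-SVP in the gas phase and the energies are given in electronic energy, unless something else is named; a barrier is counted from the reactant at its lowest located minimum. Start with two groups tied on through carbon, where the barrier in electronic energy above the reactant at its lowest located minimum at ωB97M-V/def2-TZVP//B3LYP-D3(BJ)/def2-SVP in the gas phase for the difluoromethyl member, 38.2 kcal/mol, is lower than that for the methoxymethyl member, 39.8 kcal/mol. Setting an oxygen-bound group beside a carbon-bound one, the barrier in electronic energy above the reactant at its lowest located minimum at ωB97M-V/def2-TZVP//B3LYP-D3(BJ)/def2-SVP in the gas phase for the trifluoromethoxy member, 39.8 kcal/mol, and that for the cyclopropyl member, 38.9 kcal/mol, are about the same. For the nitro group and the hydroxymethyl group, the barrier in electronic energy above the reactant at its lowest located minimum at ωB97M-V/def2-TZVP//B3LYP-D3(BJ)/def2-SVP in the gas phase for the nitro member, 39.8 kcal/mol, is higher than that for the hydroxymethyl member, 38.2 kcal/mol. The six values span a range of 1.6 kcal/mol between the lowest and the highest value of the barrier in electronic energy above the reactant at its lowest located minimum at ωB97M-V/def2-TZVP//B3LYP-D3(BJ)/def2-SVP in the gas phase in the series.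

Now the transition state itself. Bond orders are Wiberg bond orders in the IAO basis, at B3LYP-D3(BJ)/def2-SVP. Where along the way does it stand? The transition state is central in all six members. Which of the two key bonds has come further? At the transition state of the difluoromethyl member, C12-C4 is less advanced than O7-C5, and O7-C5 is further along than C12-C4 at the transition state of the nitro member.

Next, the distance across the new bond. In rising order of the length of C12-C4 at the transition state: the nitro member, 2.21 Å, and the cyclopropyl member, 2.22 Å, and the methoxymethyl member, 2.22 Å, and the trifluoromethoxy member, 2.22 Å, and the difluoromethyl member, 2.23 Å, about the same; the hydroxymethyl member, 2.28 Å. For the breaking bond, the optimised hydroxymethyl structure has O7-C5 at 2.16 Å at the transition state of the hydroxymethyl member. How evenly do the two bonds change? The calculation puts a synchronicity of 0.66 at the transition state of the hydroxymethyl member beside a synchronicity of 0.71 at the transition state of the nitro member. For the same two members, on average the two forming and breaking bonds stand at 52% of their change in bond order at the transition state of the hydroxymethyl member, and on average the two forming and breaking bonds stand at 55% of their change in bond order at the transition state of the nitro member.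

One quantity remains: how the product compares in energy with its reactant. In rising order of the reaction energy in electronic energy between the separate, relaxed molecules of the two sides at ωB97M-V/def2-TZVP//B3LYP-D3(BJ)/def2-SVP in the gas phase: the hydroxymethyl member, 7.5 kcal/mol, and the methoxymethyl member, 7.7 kcal/mol, and the cyclopropyl member, 8.2 kcal/mol, about the same; the difluoromethyl member, 9.3 kcal/mol; the nitro member, 11.0 kcal/mol, and the trifluoromethoxy member, 11.4 kcal/mol, about the same. Does the reaction energy go along with the barrier here? Among the six members, in four of the five pairs that differ in both, the lower barrier in electronic energy above the reactant at its lowest located minimum at ωB97M-V/def2-TZVP//B3LYP-D3(BJ)/def2-SVP in the gas phase goes with the lower reaction energy between the separate, relaxed molecules of the two sides, in the other one with the higher; in one further pair the barrier differs though the reaction energy does not.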